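You asked: how high is the barrier of this step, given that one saddle point can carry several numbers?

Start with the drawing: `CC(C)(C)Oc1cc[n:7][c:5]([N:1]=[N+:2]=[N-:9])c1>>CC(C)(C)Oc1cc[n:7]2[c:5](c1)[n:1][n:2][n:9]2`. On the left, the azide chain N1, N2, N9 sits on C5 of a pyridine ring, and C5 is bonded to the ring nitrogen N7. A tert-butoxy group stands on the ring carbon para to N7. The right side holds a five-membered ring fused to the six-membered pyridine ring. The one bond that forms is N7-N9, and none breaks.

As drawn, from left to right, this step is an azide-tetrazole ring closure.

The forecaster reasoned that the cost would lie mainly in bending the azide and bringing N9 near N7. It thought that the oxygen of the tert-butoxy group would donate into the ring, and that this should help both the barrier and the product. The forecaster judged that the new bond would outweigh what the azide gave up, and that the product should lie below the reactant.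

Now for numbers. Unless something else is named, an energy here is an electronic energy at ωB97M-V/def2-TZVP on geometries from B3LYP-D3(BJ)/def2-SVP in the gas phase, and a barrier is counted from the reactant at its lowest located minimum. The calculation arrives at a barrier of 19.5 kcal/mol in electronic energy above the reactant at its lowest located minimum at ωB97M-V/def2-TZVP//B3LYP-D3(BJ)/def2-SVP in the gas phase. On the height of the climb, the blind forecast of 19.0 kcal/mol for the barrier in electronic energy above the reactant at its lowest located minimum at ωB97M-V/def2-TZVP//B3LYP-D3(BJ)/def2-SVP in the gas phase came out 0.5 kcal/mol too low, which counts as a hit.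

That figure is the bare electronic one. Zero-point energy is the vibrational energy that a molecule keeps even at absolute zero. With this term included, the saddle point stands at a barrier of 19.0 kcal/mol in electronic energy with zero-point energy above the reactant at its lowest located minimum at ωB97M-V/def2-TZVP//B3LYP-D3(BJ)/def2-SVP in the gas phase.

Enthalpy comes next, with a barrier of 18.4 kcal/mol in enthalpy above the reactant at its lowest located minimum at ωB97M-V/def2-TZVP//B3LYP-D3(BJ)/def2-SVP in the gas phase. Going from electronic energy to enthalpy at B3LYP-D3(BJ)/def2-SVP in the gas phase lowers the barrier, counted from the reactant at its lowest located minimum, by 1.1 kcal/mol.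

Free energy follows, and the harmonic treatment yields a barrier of 19.9 kcal/mol in free energy (harmonic, 1 atm) above the reactant at its lowest located minimum at ωB97M-V/def2-TZVP//B3LYP-D3(BJ)/def2-SVP in the gas phase. Going from electronic energy to free energy (harmonic, 1 atm) at B3LYP-D3(BJ)/def2-SVP in the gas phase moves the barrier, counted from the reactant at its lowest located minimum, by 0.4 kcal/mol, which counts as about the same. Treating the low modes after Grimme yields a barrier of 19.7 kcal/mol in free energy (low modes after Grimme, 1 atm) above the reactant at its lowest located minimum at ωB97M-V/def2-TZVP//B3LYP-D3(BJ)/def2-SVP in the gas phase.

The last choice is the standard state. There the harmonic treatment stands at a barrier of 19.9 kcal/mol in free energy (harmonic, 1 M) above the reactant at its lowest located minimum at ωB97M-V/def2-TZVP//B3LYP-D3(BJ)/def2-SVP in the gas phase. The Grimme treatment stands at a barrier of 19.7 kcal/mol in free energy (low modes after Grimme, 1 M) above the reactant at its lowest located minimum at ωB97M-V/def2-TZVP//B3LYP-D3(BJ)/def2-SVP in the gas phase.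

From where is all this counted? The minimum at the reactant end of the path is a starting point of its own, and from it the calculation has a barrier of 19.5 kcal/mol in electronic energy above the minimum at the reactant end of the path at ωB97M-V/def2-TZVP//B3LYP-D3(BJ)/def2-SVP in the gas phase.

Last, where does the step lead? The path ends with a -4.4 kcal/mol reaction energy in electronic energy between the minima at the two ends of the path at ωB97M-V/def2-TZVP//B3LYP-D3(BJ)/def2-SVP in the gas phase. The relaxed molecules show a -4.4 kcal/mol reaction energy in electronic energy between the separate, relaxed molecules of the two sides at ωB97M-V/def2-TZVP//B3LYP-D3(BJ)/def2-SVP in the gas phase. The other method gives a 1.3 kcal/mol reaction energy in electronic energy between the minima at the two ends of the path at B3LYP-D3(BJ)/def2-SVP in the gas phase. The blind forecast of -6.0 kcal/mol for the reaction energy in electronic energy between the separate, relaxed molecules of the two sides at ωB97M-V/def2-TZVP//B3LYP-D3(BJ)/def2-SVP in the gas phase came out 1.6 kcal/mol too low, which counts as a hit.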